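At the saddle point of this step, `F/[CH:3]=[CH:8]/[CH:2]=[CH2:5].C1CC([CH:4]=[O:9])C1>>F[C@H:3]1[CH:8]=[CH:2][CH2:5][C@H:4](C2CCC2)[O:9]1`, the reacting atoms form a ring of six: C3, C8, C2, C5, C4 and O9. The step drawn here, read from left to right, is a hetero-Diels-Alder reaction of a diene with a heterodienophile. Reading the drawing, two bonds form: C5-C4 joins the methylene end of the diene to the aldehyde carbon, and C3-O9 joins the fluorine-bearing carbon to the aldehyde oxygen. C4-O9 drops to a single bond. C5-C2 and C8-C3 each drop to a single bond as well, and C2-C8 rises to a double bond. The product, `F[C@H:3]1[CH:8]=[CH:2][CH2:5][C@H:4](C2CCC2)[O:9]1`, is a six-membered ring holding O9, with the fluorine on C3 and the cyclobutyl group on C4. The transition state is the exo one, with cyclobutyl as the reference group.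

The saddle point and the minima on both sides were optimised at B3LYP-D3(BJ)/def2-SVP, and every other level that comes up here is a single point on those geometries. Before planning anything around this step, I want to know three things. How high is the barrier? How much energy comes out? How far do those two numbers differ from level to level?

To begin, energies are given in electronic energy at B3LYP-D3(BJ)/def2-SVP in the gas phase and a barrier is counted from the separated molecules, unless something else is named. For this step the calculation finds a barrier of 18.0 kcal/mol in electronic energy above the separated molecules at B3LYP-D3(BJ)/def2-SVP in the gas phase. It also gives a -36.1 kcal/mol reaction energy in electronic energy between the separate, relaxed molecules of the two sides at B3LYP-D3(BJ)/def2-SVP in the gas phase.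

Now the single points, taken name by name, starting with PBE0-D3(BJ)/def2-SVP. This one returns a barrier of 16.0 kcal/mol in electronic energy above the separated molecules at PBE0-D3(BJ)/def2-SVP//B3LYP-D3(BJ)/def2-SVP in the gas phase. For the two sides it has a -44.6 kcal/mol reaction energy in electronic energy between the separate, relaxed molecules of the two sides at PBE0-D3(BJ)/def2-SVP//B3LYP-D3(BJ)/def2-SVP in the gas phase. Going from B3LYP-D3(BJ)/def2-SVP to PBE0-D3(BJ)/def2-SVP//B3LYP-D3(BJ)/def2-SVP, in electronic energy in the gas phase, lowers the barrier, counted from the separated molecules, by 2.0 kcal/mol.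

The next level keeps that name and swaps the basis set. The step now costs a barrier of 18.5 kcal/mol in electronic energy above the separated molecules at PBE0-D3(BJ)/def2-TZVP//B3LYP-D3(BJ)/def2-SVP in the gas phase. Its counterpart for the two sides is a -38.5 kcal/mol reaction energy in electronic energy between the separate, relaxed molecules of the two sides at PBE0-D3(BJ)/def2-TZVP//B3LYP-D3(BJ)/def2-SVP in the gas phase. Going from B3LYP-D3(BJ)/def2-SVP to PBE0-D3(BJ)/def2-TZVP//B3LYP-D3(BJ)/def2-SVP, in electronic energy in the gas phase, moves the barrier, counted from the separated molecules, by 0.5 kcal/mol: the two values count as about the same.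

A new name comes next, M06-2X/def2-TZVP. Here the climb comes out as a barrier of 22.5 kcal/mol in electronic energy above the separated molecules at M06-2X/def2-TZVP//B3LYP-D3(BJ)/def2-SVP in the gas phase. Beside it stands a -37.0 kcal/mol reaction energy in electronic energy between the separate, relaxed molecules of the two sides at M06-2X/def2-TZVP//B3LYP-D3(BJ)/def2-SVP in the gas phase. Going from B3LYP-D3(BJ)/def2-SVP to M06-2X/def2-TZVP//B3LYP-D3(BJ)/def2-SVP, in electronic energy in the gas phase, raises the barrier, counted from the separated molecules, by 4.5 kcal/mol.

Two levels remain, one name with two basis sets. The first of them, ωB97X-D/6-311+G(d,p), brings a barrier of 23.6 kcal/mol in electronic energy above the separated molecules at ωB97X-D/6-311+G(d,p)//B3LYP-D3(BJ)/def2-SVP in the gas phase. With it comes a -35.9 kcal/mol reaction energy in electronic energy between the separate, relaxed molecules of the two sides at ωB97X-D/6-311+G(d,p)//B3LYP-D3(BJ)/def2-SVP in the gas phase. Going from B3LYP-D3(BJ)/def2-SVP to ωB97X-D/6-311+G(d,p)//B3LYP-D3(BJ)/def2-SVP, in electronic energy in the gas phase, raises the barrier, counted from the separated molecules, by 5.6 kcal/mol.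

The last one, ωB97X-D/def2-TZVP, returns a barrier of 24.4 kcal/mol in electronic energy above the separated molecules at ωB97X-D/def2-TZVP//B3LYP-D3(BJ)/def2-SVP in the gas phase. For the two sides there is a -34.7 kcal/mol reaction energy in electronic energy between the separate, relaxed molecules of the two sides at ωB97X-D/def2-TZVP//B3LYP-D3(BJ)/def2-SVP in the gas phase. Going from B3LYP-D3(BJ)/def2-SVP to ωB97X-D/def2-TZVP//B3LYP-D3(BJ)/def2-SVP, in electronic energy in the gas phase, raises the barrier, counted from the separated molecules, by 6.4 kcal/mol.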